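`Clc1ccc([C:1]#[N+:7][S-:3])cc1.CO[C:2]#[C:6]C>>CO[c:2]1[c:1](-c2ccc(Cl)cc2)[n:7][s:3][c:6]1C`

`Fc1ccccc1[C:1]#[N+:7][S-:3].CO[C:2]#[C:6]C>>CO[c:2]1[c:1](-c2ccccc2F)[n:7][s:3][c:6]1C`

The pair shown is made of two reactions of a single class: from left to right as drawn, a 1,3-dipolar cycloaddition of a nitrile sulfide to an alkyne each time.

The 4-chlorophenyl member and the 2-fluorophenyl member use the same alkyne, and in each it meets a nitrile sulfide, so each left-hand side is two separate molecules. In the alkyne, C2 carries a methoxy group and C6 a methyl group, with a triple bond between them. In the nitrile sulfide, C1 is triple-bonded to N7, N7 is bonded to S3, N7 has a formal plus charge and S3 a formal minus charge. Each right-hand side is one molecule, an isothiazole: a five-membered ring of three carbons, one nitrogen and one sulfur. Two new bonds make that ring: C1-C2 forms, and S3-C6 forms. No bond is cut outright as drawn: C1 stays bonded to N7 and C2 to C6, each pair now joined by a ring bond in place of a triple bond. The formal charges on N7 and S3 are gone. The one change from member to member is the aryl group on C1. In the 4-chlorophenyl member, chlorine stands on the ring carbon three ring bonds from the carbon attached to C1. In the 2-fluorophenyl member, fluorine stands on the ring carbon next to the one attached to C1. On both sides of each reaction the aryl group sits directly on C1, an atom whose bonds change, and the halogen sits further off, on the aryl ring.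

Neither the kind of energy nor the level changes: each number is an electronic reaction energy at B3LYP-D3(BJ)/def2-SVP; the structures of reactants and products were optimised once, in the gas phase, and both media use them; lower means more negative or less positive, and a lower member is named only where the two differ by more than 1.0 kcal/mol; both reaction energies are defined alike: the difference between the separate, relaxed molecules of the two sides, with the left-hand side subtracted.

In the gas phase, -84.1 kcal/mol is computed as the reaction energy of the 4-chlorophenyl member, -81.9 kcal/mol as that of the 2-fluorophenyl member: a difference of 2.2 kcal/mol, and the 4-chlorophenyl member lies lower.

The reaction energies in a conductor-like polarizable continuum model of toluene are -82.2 kcal/mol (the 4-chlorophenyl member) and -80.4 kcal/mol (the 2-fluorophenyl member): the 4-chlorophenyl member is lower in reaction energy by 1.8 kcal/mol.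

The 2-fluorophenyl member's reaction energy less the 4-chlorophenyl member's equals the energy of an exchange on paper, in which the 2-fluorophenyl member's reaction runs forwards and the 4-chlorophenyl member's backwards.

Between the gas phase and the conductor-like model of toluene the shifts in reaction energy are +1.9 kcal/mol for the 4-chlorophenyl member, +1.5 kcal/mol for the 2-fluorophenyl member: the difference goes from +2.2 kcal/mol to +1.8 kcal/mol, a change of 0.4 kcal/mol.

From 281 reactions of this class 363 pairs were formed and counted: a reaction energy shifts by 1.8 kcal/mol in the median, a difference by 0.2 kcal/mol (sizes only); eight in ten differences change by 0.6 kcal/mol at most; ranking is possible in the gas phase for 186 pairs: in the conductor-like model of toluene the ranking comes out the same in 176, opposite in none, too close to call in 10; that count includes this pair.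

If a further pair from the class is to be judged, the difference in the conductor-like model of toluene can be put equal to the one in the gas phase, a rule that is off by 0.6 kcal/mol or less eight times out of ten; in 176 of the 186 ranked pairs the lower member stays the same; the 0.2 kcal/mol of a difference compares with 1.8 kcal/mol for a reaction energy on its own: at least double; the counts compare one setting with the other and give no verdict on the continuum model.

In this pair the difference changes by 0.4 kcal/mol, within the rule's 0.6 kcal/mol; the ranking is the same both times: the 4-chlorophenyl member lies lower in the gas phase and in the conductor-like model of toluene.

How often such an estimate holds was counted on some computed cases of the class; for further cases it may hold less often.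

With the geometries unchanged, a better level, ωB97M-V/def2-TZVP, gives gas-phase reaction energies of -91.7 kcal/mol for the 4-chlorophenyl member and -90.2 kcal/mol for the 2-fluorophenyl member.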